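In `c1cc(-[c:7]2nc[cH:4][n:5][n:2]2)co1` the six-membered ring carries a furyl group on C7, joined through a furan carbon beta to the furan oxygen, and a hydrogen on C4. In `Clc1ccc([C:1]#[CH:9])cc1` the alkyne carbon C1 carries a phenyl group with chlorine para to the alkyne, and the terminal carbon C9 carries a hydrogen. The reaction as drawn is `c1cc(-[c:7]2nc[cH:4][n:5][n:2]2)co1.Clc1ccc([C:1]#[CH:9])cc1>>Clc1ccc(-[c:1]2[cH:4]cn[c:7](-c3ccoc3)[cH:9]2)cc1.[N:2]#[N:5]`. The step drawn here, read from left to right, is a Diels-Alder reaction of a triazine or pyridazine with an alkyne in which dinitrogen leaves in the same kinetic step. From the saddle point the path followed at this level leads down to the aromatic ring and dinitrogen and passes the bicyclic adduct's geometry without stopping at a minimum. Round the triazine ring the atoms run C7, N2, N5, C4, an unlabelled carbon bearing hydrogen and an unlabelled nitrogen, and that nitrogen closes the ring at C7. C4 and C7 are separated by two ring atoms on either side, and N2 and N5 are the two atoms on one of those sides. Two bonds form, C4-C1 and C7-C9: the chlorophenyl-bearing alkyne carbon joins the hydrogen-bearing ring carbon, and the terminal alkyne carbon joins the furyl-bearing ring carbon. Two bonds break, C4-N5 and N2-C7, and N2 and N5 leave the ring bonded to each other as `N#N`. New in `Clc1ccc(-[c:1]2[cH:4]cn[c:7](-c3ccoc3)[cH:9]2)cc1` is a pyridine ring built from C4, C1, C9 and C7 with the two unlabelled atoms, and C1-C9 is now a ring bond in place of the triple bond; C1 bears the chlorophenyl group, C7 bears the furyl group and the ring nitrogen, and C4 and C9 each bear a hydrogen. The geometries come from B3LYP-D3(BJ)/def2-SVP; the barriers, electronic energies in the gas phase, count from the separated molecules. 25.7 kcal/mol at M06-2X/def2-TZVP, 24.5 kcal/mol at ωB97M-V/def2-TZVP: this step's barrier moves by -1.2 kcal/mol between the two. In its class 296 steps are computed alike, median move -0.5 kcal/mol; between -1.0 kcal/mol and -0.1 kcal/mol fall eight of ten moves: this step lies under the lower end of that span. The class's median move is small, -0.5 kcal/mol, so it is the allowance that counts; the barrier at ωB97M-V/def2-TZVP of a next step computed alike is estimated by its barrier at M06-2X/def2-TZVP with the class's median added, give or take 0.5 kcal/mol: eight of ten or more of the counted steps lay inside. If nothing is added, this step's barrier at M06-2X/def2-TZVP is 1.2 kcal/mol off the one at ωB97M-V/def2-TZVP; the class's median added gives a sum of 25.2 kcal/mol, 0.7 kcal/mol away: outside the allowance. This step belongs to the 296 steps counted.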